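Look at the structure with me, and start where the forecaster started. The forecaster pictured a hydrogen wandering round a ring of atoms while the skeleton comes apart. You can read the bookkeeping off the drawing yourself. The reactant is `C[CH:4]([C:9](=O)[NH:3]O)[CH:5](C)[CH3:2]`. H2 sits on the methyl carbon C2. C2 is joined to C5, C5 to C4, C4 to the carbonyl carbon C9, and C9 to the nitrogen N3. On the product side you find `C[CH:4]=[C:9]=O`, `[CH2:2]=[CH:5]C` and `[NH2:3]O`. C2-H2 breaks, N3-H2 forms, C4-C5 breaks and N3-C9 breaks.

How high would the climb be? The forecaster reasoned that the nitrogen would be a poor taker of hydrogen. It thought that C4-C5 would be an ordinary single bond with nothing to help it open. The forecaster judged that the cumulated product would be costly to make, and it expected a barrier above those of simple eliminations from esters. What of the geometry? The forecaster expected the hydrogen to be about midway in its transfer, with C2-H2 stretched accordingly. It reasoned that N3-C9 should be the weakest of the breaking bonds, so it expected that bond to be strongly extended. The forecaster pictured a saddle point balanced between the two ends, and its guess for the position was central.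

Now to the computed structure, bond by bond. In it the reacting atoms form a ring of six atoms. Take the hydrogen's old bond: the path begins with C2-H2 at 1.10 Å at the reactant end of the path, and the saddle point has C2-H2 at 1.50 Å at the transition state. The forecast of 1.40 Å for C2-H2 is 0.10 Å shorter than the calculated value and counts as a hit. Turn next to the link between nitrogen and carbonyl carbon. The optimised minimum shows N3-C9 at 1.39 Å at the reactant end of the path, and at the top of the path you meet N3-C9 at 1.51 Å at the transition state. For this bond, the forecast of 1.90 Å for N3-C9 is 0.39 Å longer than the calculated value.

How far has each bond come? A word on definitions before you look: the charges are IAO charges and the bond orders are of Wiberg's kind, in the IAO basis, at B3LYP-D3(BJ)/def2-SVP. On the hydrogen's side, C2-H2 has made 65% of its change in bond order at the transition state, and N3-H2 has made 57% of its change in bond order. In the skeleton, C4-C5 has made 72% of its change in bond order, whereas N3-C9 has made 27% of its change in bond order. As for the sequence, along the path N3-C9 lags behind C4-C5. What moves in the imaginary mode? The calculation finds a single imaginary frequency of 1050i cm-1, and of the stretching of the four forming and breaking bonds in the imaginary mode, C2-H2 makes up 53%. Now the whole set of bonds: the four forming and breaking bonds have made 55% of their change in bond order on average at the transition state. On where the saddle point lies, the blind forecast that the transition state would be central holds: this is a central transition state.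

That leaves the energy, and you need the convention for it: what follows is electronic energy at M06-2X/def2-TZVP on geometries from B3LYP-D3(BJ)/def2-SVP in the gas phase wherever nothing else is named, with each barrier counted from the minimum at the reactant end of the path. The products' side comes with a 54.4 kcal/mol reaction energy in electronic energy between the minima at the two ends of the path at M06-2X/def2-TZVP//B3LYP-D3(BJ)/def2-SVP in the gas phase. The climb itself comes out as a barrier in electronic energy above the minimum at the reactant end of the path at M06-2X/def2-TZVP//B3LYP-D3(BJ)/def2-SVP in the gas phase that comes to 81.2 kcal/mol. The blind forecast of 68.0 kcal/mol for the barrier in electronic energy above the minimum at the reactant end of the path at M06-2X/def2-TZVP//B3LYP-D3(BJ)/def2-SVP in the gas phase lies 13.2 kcal/mol under the calculated value.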